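Student: How does this open chain close into a ring, and how high is the barrier on the way: `CC/[N:6]=[C:8](\C)[CH-:9][N+:1]#[C:7]CC(C)C>>CC[n:6]1[c:8](C)[cH:9][n:1][c:7]1CC(C)C`?

Tutor: Start with the two atoms that have to meet. N6 carries an ethyl group, and C7 carries an isobutyl group. N6 is double-bonded to C8, which bears a methyl group. C8 is joined to C9, a carbon with one hydrogen and a formal negative charge. C9 is joined to N1, which has a formal positive charge, and N1 is triple-bonded to C7.

The step drawn here, read from left to right, is a ring closure of a C-imidoyl nitrile ylide to an imidazole.

As drawn, C7-N6 forms, and it is the one new bond. The product holds a five-membered ring. Nothing breaks in the drawing, but the bonds around the ring have to shift. C8-N6 drops to a single bond, C9-C8 rises to a double bond, and C7-N1 goes from triple to double.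

Bond orders are Wiberg bond orders in the IAO basis and charges are IAO charges, at B3LYP-D3(BJ)/def2-SVP.

So here are the open questions. How close have the two ends come at the transition state? How far has each of these bonds moved by then? Has charge shifted between the two ends?

At the transition state, the optimised structure has a C7-N6 distance of 2.67 Å at the transition state, on the way to a C7-N6 distance of 1.38 Å at the product end of the path. The new bond has a bond order of 0.16 for C7-N6 at the transition state, and C7-N6 stands at 7% of its change in bond order. The bonds around it show a bond order of 1.16 for C9-C8, a bond order of 2.10 for C7-N1 and a bond order of 1.70 for C8-N6.

Now the charges. The path begins with C7 with a charge of 0.03 e at the reactant end of the path and N6 with a charge of -0.34 e. The calculation then has C7 with a charge of 0.08 e at the transition state and N6 with a charge of -0.35 e.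

Where does that place the structure on the path? The saddle point is early.

Now your question about height, which needs a convention: unless something else is named, barriers are counted from the reactant at its lowest located minimum and given in free energy (harmonic, 1 atm), in the gas phase, at ωB97M-V/def2-TZVP//B3LYP-D3(BJ)/def2-SVP. The calculation finds a 0.9 kcal/mol barrier above the reactant at its lowest located minimum, in free energy (harmonic, 1 atm) at ωB97M-V/def2-TZVP//B3LYP-D3(BJ)/def2-SVP in the gas phase.

And where does the step end? It ends with a -62.1 kcal/mol reaction energy between the reactant and the product, each at its lowest located minimum, in free energy (harmonic, 1 atm) at ωB97M-V/def2-TZVP//B3LYP-D3(BJ)/def2-SVP in the gas phase.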